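In `CC(C)(C)[CH:9]=[N+:4]=[N-:6].C[C:3]#[C:7]Br>>CC(C)(C)[C@@H:9]1[N:4]=[N:6][C:7](Br)=[C:3]1C`, the bonds to be made are C9-C3 and N6-C7. The step drawn here, read from left to right, is a 1,3-dipolar cycloaddition of a diazo compound to an alkyne. The left side holds two separate molecules. The diazo compound `CC(C)(C)[CH:9]=[N+:4]=[N-:6]` contains a chain of three atoms, C9, N4 and N6, with a formal positive charge on the inner nitrogen N4 and a formal negative charge on the terminal nitrogen N6. C9 carries one hydrogen and a tert-butyl group. The alkyne `C[C:3]#[C:7]Br` has a triple bond between C3 and C7, with a methyl group on C3 and a bromine atom on C7. The right side is one molecule, `C[C:3]1=[C:7](Br)[N:6]=[N:4][C@H:9]1C(C)(C)C`, which has a five-membered ring of C9, N4, N6, C7 and C3 and bears no formal charges. The new bond C9-C3 joins the diazo carbon to the methyl-bearing alkyne carbon, and the new bond N6-C7 joins the terminal nitrogen to the bromine-bearing alkyne carbon. Of the bonds of the reactants, none is gone on the product side. C9-N4 drops to a single bond, and C3-C7 is a double bond in the ring. C9 is now a ring carbon with four different neighbours, drawn with a defined configuration. Each reaction energy is taken between the separate, relaxed molecules of the two sides; all energies are electronic energies in the gas phase; the geometries come from B3LYP-D3(BJ)/def2-SVP and stay the same at both levels. This step's reaction energy reads -50.3 kcal/mol at B3LYP/def2-SVP and -59.6 kcal/mol at B3LYP-D3(BJ)/def2-SVP: a shift of -9.3 kcal/mol. For this class (479 counted steps), the median shift is -7.3 kcal/mol and eight of ten fall between -9.5 kcal/mol and -5.5 kcal/mol; this step, one of those counted, lies inside that span. Given a further step of the class, the reaction energy at B3LYP-D3(BJ)/def2-SVP is estimated as the one at B3LYP/def2-SVP less 7.3 kcal/mol; the margin is 2.2 kcal/mol, that span's farthest reach from its median; such a margin covers the move from one level to the other and says nothing of the error left at the second. Worked on this step, -50.3 kcal/mol less 7.3 kcal/mol makes -57.6 kcal/mol, against -59.6 kcal/mol at B3LYP-D3(BJ)/def2-SVP; 2.0 kcal/mol apart, inside the margin.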